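`COc1ccc(-[c:5]2[n:3][n:4][n:1](C)[n:7]2)o1`

Bonds to track, by label: C5-N3 and N1-N4, read off `COc1ccc(-[c:5]2[n:3][n:4][n:1](C)[n:7]2)o1>>COc1ccc([C:5]#[N+:7][N-:1]C)o1.[N:3]#[N:4]`. The step drawn here, read from left to right, is a loss of dinitrogen from a 2-substituted tetrazole to a nitrile imine. Both of those bonds break, and no pair of atoms on the product side is joined that was apart in the reactant, which leaves the list of new connections empty. The reactant `COc1ccc(-[c:5]2[n:3][n:4][n:1](C)[n:7]2)o1` is one neutral molecule built on a five-membered ring of one carbon, C5, and four nitrogens, N3, N4, N1 and N7. In that ring N3 and N4 are adjacent, and the two breaking bonds lie one at each end of that pair: C5-N3 at N3, N1-N4 at N4. C5 carries a furan ring, attached through a furan carbon next to the ring oxygen, and the other carbon next to that oxygen bears a methoxy group. N1 carries a methyl group. The product side has two molecules. One is neutral dinitrogen `[N:3]#[N:4]`, made of N3 and N4, with N3-N4 drawn as a triple bond. The other is `C[N-:1][N+:7]#[C:5]c1ccc(OC)o1`, an open chain in which C5, N7 and N1 stand in a row. C5-N7 is drawn as a triple bond there, N7 has a formal positive charge and N1 a formal negative charge. The class is one in which one molecule becomes two; the geometries, the harmonic frequencies and the energies all come from one level, B3LYP-D3(BJ)/def2-SVP in the gas phase; for both reaction energies the reactant side's energy is taken off the product side's: a difference between the separate, relaxed molecules of the two sides; 298.15 K, every species an ideal gas at 1 atm. This step's reaction energy is 23.2 kcal/mol in electronic energy and 6.7 kcal/mol in free energy: a correction of -16.5 kcal/mol. -13.0 kcal/mol is the entropy term by itself: splitting one molecule into two trades vibration for translation and rotation; beside the entropy term stands -3.5 kcal/mol of zero-point energy and thermal enthalpy. Over 8,144 computed steps of every class in which one molecule becomes two (up to 24 non-hydrogen atoms), the middle one of the corrections is -15.1 kcal/mol; four in five stay between -17.1 kcal/mol and -13.3 kcal/mol; for a step whose class is not counted, that gives: electronic reaction energy less 15.1 kcal/mol, margin 2.0 kcal/mol. That margin comes from the steps counted, most of which lose a small molecule, and does not hold for every class: many steps that split a molecule take off about 18 kcal/mol. In this one class 274 steps are counted: median correction -16.5 kcal/mol, four fifths of them between -17.2 kcal/mol and -15.7 kcal/mol; this step lies inside that range. The reaction energy in free energy of a further step of this class is estimated by its electronic reaction energy less 16.5 kcal/mol, the margin being 0.8 kcal/mol (how far that range reaches from its median); the margins told here describe the correction's spread, not the reaction energy's accuracy. Worked on this step, the rule by the count of molecules gives 8.1 kcal/mol; computed: 6.7 kcal/mol; 1.4 kcal/mol apart, inside the count's margin of 2.0 kcal/mol. The class's rule on this step: 23.2 kcal/mol less 16.5 kcal/mol gives 6.7 kcal/mol, which is the computed value to the tenth; here the class's rule comes nearer.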